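`CC[C:6](=[O:2])/[C:8](Br)=[C:7](/C)[O:1][C:3](C)=O`

I start with what is drawn. C6 carries an ethyl group and a double bond to O2. C6 is also bonded to C8, and C8 carries the bromine. C8 is double-bonded to C7, and C7 carries a methyl group and O1. O1 carries an acetyl group, whose carbonyl carbon is C3. That is the reactant, `CC[C:6](=[O:2])/[C:8](Br)=[C:7](/C)[O:1][C:3](C)=O`.

Now the product, `CC/[C:6]([O:2][C:3](C)=O)=[C:8](\Br)[C:7](C)=[O:1]`. The acetyl group stands on O2 here, so C3 has moved from one oxygen to the other. The atoms between the two oxygens are C6, C8 and C7. The bromine stays on C8, the ethyl group stays on C6, and the methyl group stays on C7. C3 keeps its methyl group and its own carbonyl oxygen.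

I write down the bond changes. O2-C3 forms and O1-C3 breaks. C6-C8 rises to a double bond, and C7-O1 rises to a double bond. O2-C6 drops to a single bond, and C8-C7 drops to a single bond.

The step has one saddle point. That saddle point and the minima on both sides were optimised at B3LYP-D3(BJ)/def2-SVP. Every other level here is a single point on those geometries. So I have three questions. How high is the barrier at the level of the geometry? What does each other level give for this saddle point? How far does each of those numbers stand from the first one?

I need a convention before any number. Here it is: what follows is electronic energy at B3LYP-D3(BJ)/def2-SVP in the gas phase wherever nothing else is named, with each barrier counted from the reactant at its lowest located minimum. For this saddle point the calculation finds a barrier in electronic energy above the reactant at its lowest located minimum at B3LYP-D3(BJ)/def2-SVP in the gas phase that comes to 12.5 kcal/mol. I take the single points in turn. One of them yields a barrier in electronic energy above the reactant at its lowest located minimum at B3LYP-D3(BJ)/6-31G(d)//B3LYP-D3(BJ)/def2-SVP in the gas phase that comes to 12.1 kcal/mol. Another yields a barrier in electronic energy above the reactant at its lowest located minimum at ωB97X-D/def2-SVP//B3LYP-D3(BJ)/def2-SVP in the gas phase that comes to 15.0 kcal/mol. The remaining single point brings a barrier in electronic energy above the reactant at its lowest located minimum at M06-2X/def2-TZVP//B3LYP-D3(BJ)/def2-SVP in the gas phase that comes to 16.7 kcal/mol.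

Now the two ends of the step. How do reactant and product stand to each other at each level? I keep the same order. The calculation returns a reaction energy in electronic energy between the separate, relaxed molecules of the two sides at B3LYP-D3(BJ)/def2-SVP in the gas phase that comes to 0.1 kcal/mol. The first single point brings a reaction energy in electronic energy between the separate, relaxed molecules of the two sides at B3LYP-D3(BJ)/6-31G(d)//B3LYP-D3(BJ)/def2-SVP in the gas phase that comes to -0.2 kcal/mol. The second brings a reaction energy in electronic energy between the separate, relaxed molecules of the two sides at ωB97X-D/def2-SVP//B3LYP-D3(BJ)/def2-SVP in the gas phase that comes to 0.3 kcal/mol. The third brings a reaction energy in electronic energy between the separate, relaxed molecules of the two sides at M06-2X/def2-TZVP//B3LYP-D3(BJ)/def2-SVP in the gas phase that comes to 0.3 kcal/mol.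

Back to the barrier, for the third question. I measure each single point against the level of the geometry, one at a time. Set against B3LYP-D3(BJ)/def2-SVP, B3LYP-D3(BJ)/6-31G(d)//B3LYP-D3(BJ)/def2-SVP moves the barrier, counted from the reactant at its lowest located minimum, by 0.4 kcal/mol, which counts as about the same, both in electronic energy in the gas phase. I move on to the second. Set against B3LYP-D3(BJ)/def2-SVP, ωB97X-D/def2-SVP//B3LYP-D3(BJ)/def2-SVP raises the barrier, counted from the reactant at its lowest located minimum, by 2.5 kcal/mol, both in electronic energy in the gas phase. One remains. Set against B3LYP-D3(BJ)/def2-SVP, M06-2X/def2-TZVP//B3LYP-D3(BJ)/def2-SVP raises the barrier, counted from the reactant at its lowest located minimum, by 4.2 kcal/mol, both in electronic energy in the gas phase.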